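The question is which bonds change between the labelled atoms in `CS[C@@]1(C)C[C@@H:9]2[N:5]=[N:3][C@@:4]1(C)[N:6]=[N:1]2>>CS[C@@]1(C)C[CH:9]=[N:5][N:3]=[C:4]1C.[N:1]#[N:6]`, and what each reacting atom bears at the end of the step.

C4 carries a methyl group, and its neighbour outside the nitrogen bridges is a quaternary carbon with a second methyl group and a methylthio group. C9 carries one hydrogen, and its neighbour outside the nitrogen bridges is a methylene group, which links it to that quaternary carbon.

The step drawn here, read from left to right, is a retro-Diels-Alder loss of dinitrogen from the bicyclic adduct of an azine and an alkene.

The reactant is a bicycle with C4 and C9 as its two bridgeheads. Three bridges of two atoms each join them. In one, N3 sits on C4 and N5 on C9, with a double bond between the two nitrogens. In another, N6 sits on C4 and N1 on C9, again with a double bond between the two nitrogens. The third is the carbon pair of the quaternary carbon and the methylene group. Any two bridges, with the bridgeheads, make a six-membered ring. The methylthio group and both methyl groups keep their bonds in this step.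

Two bonds break: C4-N6 and N1-C9. The N1 and N6 bridge leaves as a free molecule, `[N:1]#[N:6]`, and N6-N1 rises to a triple bond. In the bridge that stays, N5-N3 drops to a single bond, C4-N3 rises to a double bond and C9-N5 rises to a double bond.

What is new in the product `CS[C@@]1(C)C[CH:9]=[N:5][N:3]=[C:4]1C` is a single six-membered ring holding two carbon-nitrogen double bonds, one on each side of the link between N3 and N5. C4 now bears its methyl group, the quaternary carbon and a double bond to N3. C9 now bears its hydrogen, the methylene group and a double bond to N5. Neither C4 nor C9 is a stereocentre any more.

In this class one molecule passes through the saddle point; level, geometries and harmonic frequencies: B3LYP-D3(BJ)/def2-SVP; an ideal gas, 298.15 K, 1 atm; barriers count from the reactant at its lowest located minimum.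

From electronic to Gibbs free energy a barrier adds three changes: zero-point energy, thermal enthalpy, and entropy times minus the temperature.

In electronic energy 9.1 kcal/mol, in free energy 6.8 kcal/mol: this reaction's correction comes to -2.3 kcal/mol.

One molecule keeps its translation and nearly all its rotation: the entropy term alone comes to -0.7 kcal/mol.

Over 214 counted reactions of the class: a median of -2.2 kcal/mol, -2.4 kcal/mol to -1.9 kcal/mol for four in five; here it lies inside that range.

Among these reactions a correction of -2.2 kcal/mol brought the electronic barrier to the one in free energy, within a margin of 0.3 kcal/mol, in at least four cases in five.

For this reaction the median correction gives 6.9 kcal/mol, the computed barrier 6.8 kcal/mol: a gap of 0.1 kcal/mol, inside the margin.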